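Given the step `[N:6](=[CH2:9])[CH:7]=[CH2:1].C[CH3:5]>>C[CH2:5][CH2:9]/[N:6]=[CH:7]\[CH3:1]`, the forecaster thought of a pericyclic hydrogen shift coupled to carbon-carbon bond formation. Partner A is `C[CH3:5]`, which bears H5 and C5, and partner B is `[CH2:1]=[CH:7][N:6]=[CH2:9]`, which bears C1, N6, C7 and C9. The drawn structures fix the bookkeeping. The reacting atoms C5, H5, C1, C7, N6 and C9 form a ring of six. The C5-H5 bond breaks, C1-H5 forms at the vinyl end, and C9-C5 forms at the methylene end of the imine. C9-N6 drops to a single bond, C7-N6 rises to a double bond, and C1-C7 drops to a single bond. The product is `C/C=N\CCC`.

The forecaster reasoned that partner A carried no pi bond of its own to lend assistance. It reasoned that the carbon-hydrogen bond of the alkane was strong and unpolarized. The forecaster judged that partner B was not strongly activated. The forecaster argued that the transition state would have to pay for breaking a saturated bond before the new bonds could compensate. It concluded that this cost would dominate the height of the barrier.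

For the geometry, the forecaster expected a hydrogen shuttling between two carbons in a cyclic array. Both partial bonds to that hydrogen should be stretched beyond their normal length. The forecaster expected the hydrogen slightly past the midpoint toward C1 because the bond to C5 was an unactivated alkane bond and C1 a soft vinyl carbon. Overall the transition state should sit near the middle of the path.

The calculation can now be taken in a plain sequence: the path, its heights, the lengths at the saddle point, and then the look of that structure. The path runs in one stage, and the saddle point carries a single imaginary frequency of 1465i cm-1.

The heights need their convention. Unless something else is named, an energy here is an electronic energy at B3LYP-D3(BJ)/def2-SVP in the gas phase, and a barrier is counted from the complex of the two partners. Across the step as a whole, the calculation arrives at a reaction energy in electronic energy between the minima at the two ends of the path at B3LYP-D3(BJ)/def2-SVP in the gas phase that comes to -22.8 kcal/mol. The climb can be approached through the cost of reshaping the two molecules. The electronic distortion energy of partner A at B3LYP-D3(BJ)/def2-SVP in the gas phase, 39.4 kcal/mol, is larger than that of partner B, 38.0 kcal/mol. Once distorted, the partners meet with an electronic interaction energy of -27.8 kcal/mol between the two distorted partners at the transition state at B3LYP-D3(BJ)/def2-SVP in the gas phase. Two other treatments of the same stationary points are available for the barrier itself. The first gives a 54.5 kcal/mol barrier in electronic energy above the complex of the two partners at M06-2X/def2-TZVP//B3LYP-D3(BJ)/def2-SVP in the gas phase. The second comes to a 56.0 kcal/mol barrier in electronic energy above the complex of the two partners at ωB97M-V/def2-TZVP//B3LYP-D3(BJ)/def2-SVP in the gas phase. Closing this series is a 50.8 kcal/mol barrier in electronic energy above the complex of the two partners at B3LYP-D3(BJ)/def2-SVP in the gas phase. The blind forecast of 58.0 kcal/mol for the barrier in electronic energy above the complex of the two partners at B3LYP-D3(BJ)/def2-SVP in the gas phase was 7.2 kcal/mol too high.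

Turning from heights to geometry, the hydrogen in transit stands at the centre of the question. The bond it leaves begins with C5-H5 measuring 1.10 Å at the reactant end of the path. The optimised saddle point has C5-H5 measuring 1.45 Å at the transition state, and the forecast of 1.46 Å for C5-H5 was 0.01 Å too long, which counts as a hit. On the receiving carbon, the same structure shows C1-H5 measuring 1.34 Å. The forecast of 1.40 Å for C1-H5 was 0.06 Å too long, which counts as a hit. The finished product has C1-H5 measuring 1.10 Å at the product end of the path. For the new carbon-carbon bond, the calculation has C9-C5 measuring 2.35 Å at the transition state and C9-C5 measuring 1.53 Å at the product end of the path.

The motion over the saddle point is the next question. C5-H5 makes up 51% of the stretching of the three forming and breaking bonds in the imaginary mode, and C1-H5 makes up 48% of the stretching of the three forming and breaking bonds in the imaginary mode. C9-C5 makes up 0% of the stretching of the three forming and breaking bonds in the imaginary mode.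

How far have the electrons moved at this point? Bond orders are Wiberg bond orders in the IAO basis and charges are IAO charges. Between the partners, partner A has given up 0.10 e of charge at the transition state, and partner B has taken up 0.10 e of charge at the transition state. On the migrating atom, the calculation has H5 with a charge of 0.11 e at the reactant end of the path and H5 with a charge of 0.16 e at the transition state. The carbon it leaves carries C5 with a charge of -0.37 e at the reactant end of the path and C5 with a charge of -0.34 e at the transition state. The carbon receiving it carries C1 with a charge of -0.33 e at the reactant end of the path and C1 with a charge of -0.39 e at the transition state.

The bonds themselves come next. The three that form or break carry C1-H5 with a bond order of 0.50, C5-H5 with a bond order of 0.42 and C9-C5 with a bond order of 0.37. Within partner B, the computed values are C9-N6 with a bond order of 1.51, C7-N6 with a bond order of 1.46 and C1-C7 with a bond order of 1.35. Against the whole change along the path, C1-H5 stands at 53% of its change in bond order, and C5-H5 stands at 57% of its change in bond order. For the carbon-carbon bond, C9-C5 stands at 37% of its change in bond order. At the transition state, C5-H5 and C1-H5 are about equally far along, and at the transition state, C9-C5 is less advanced than C1-H5. The three forming and breaking bonds have made 49% of their change in bond order on average at the transition state, and the structure has a synchronicity of 0.88 at the transition state. The blind forecast that the transition state would be central holds: the saddle point is central.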